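`C[S@@:2](=[O:1])[C:8]1(C#N)CCCC[CH2:4]1>>C[S:2][OH:1].N#C[C:8]1=[CH:4]CCCC1`

`C[S@:2](=[O:1])[C:8]1(c2ccco2)CCCC[CH2:4]1>>C[S:2][OH:1].c1coc([C:8]2=[CH:4]CCCC2)c1`

Each of the two reactions drawn here, read from left to right, is a sulfoxide syn elimination.

Between the two structures one group changes, the group on C8: a cyano group in the cyano member, and in the 2-furyl member a furan ring bound through the carbon next to its oxygen. Each reactant is a sulfoxide built on a cyclohexane ring. C8 is a ring carbon bearing the varied group and the sulfur S2, and its ring neighbours include C4, a methylene carbon that carries H4. S2 bears the oxygen O1 and a methyl group. In both reactions the H4-O1 bond forms, the H4-C4 bond breaks and the C8-S2 bond breaks, while C4-C8 rises to a double bond and S2-O1 drops to a single bond. The varied group therefore sits directly on an atom that loses a bond, and it is not itself among the bonds that change. The products of both reactions are methanesulfenic acid, in which S2 keeps its methyl group and O1 holds the former H4, and a cyclohexene carrying the cyano group or the 2-furyl ring on C8.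

A gap is called only where it is larger than 1.0 kcal/mol; the two barriers have the same kind of zero: the reactant at its lowest located minimum; the level B3LYP-D3(BJ)/def2-SVP and the gas phase apply to every barrier here; each structure is optimised at B3LYP-D3(BJ)/def2-SVP, and the harmonic frequencies are computed on it at the same level; the free energies are for 298.15 K, each molecule taken as an ideal gas at 1 atm. In electronic energy the calculation gives 22.0 kcal/mol for the cyano member and 20.7 kcal/mol for the 2-furyl member: the two lie 1.3 kcal/mol apart, and the 2-furyl member has the lower barrier. In free energy the barrier is 17.8 kcal/mol for the cyano member and 17.1 kcal/mol for the 2-furyl member: 0.7 kcal/mol apart, and so too close to call. Between electronic energy and free energy the two barriers move by -4.2 kcal/mol (the cyano member) and -3.6 kcal/mol (the 2-furyl member); with its sign, as the 2-furyl member's barrier less the cyano member's, the gap reads -1.3 kcal/mol and then -0.7 kcal/mol: a move of 0.6 kcal/mol. Among 71 counted pairs that 85 reactions of the class form, a gap moves by 0.6 kcal/mol in the median where a barrier moves by 4.3 kcal/mol (sizes alone), and by 1.4 kcal/mol or less in eight pairs of ten; of the 41 pairs with a called gap in electronic energy the order is the same in free energy for 33, the other way round for none and too close to call for 8; this pair is among those counted. When a further pair of the class is taken up, the gap in electronic energy carries over to free energy as it is, within 1.4 kcal/mol in eight cases of ten; a single barrier is another matter: its median move, 4.3 kcal/mol, is at least twice the gap's, 0.6 kcal/mol; none of these numbers says how accurate the harmonic treatment is. Worked on this pair: a move of 0.6 kcal/mol, within the allowance of 1.4 kcal/mol; the order of the two is called in electronic energy and too close to call in free energy.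

How often such an estimate holds was counted on some computed cases of the class; for further cases it may hold less often.

B3LYP-D3(BJ)/def2-SVP puts the electronic barriers too low: on the same geometries ωB97M-V/def2-TZVP gives 37.2 kcal/mol for the cyano member and 36.9 kcal/mol for the 2-furyl member. By those values the two barriers are too close to rank.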